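`C[Si](C)(C)[C:7]1=[CH:5][CH:3]=[CH:1][S:2][C:6]1(C)C>>C[Si](C)(C)[C:7](=[C:6](C)C)/[CH:5]=[CH:3]\[CH:1]=[S:2]`

`C[C:6]1(C)[CH:7]=[CH:5][CH:3]=[CH:1][S:2]1>>C[C:6](C)=[CH:7]/[CH:5]=[CH:3]\[CH:1]=[S:2]`

One class holds both reactions shown: taken from left to right as drawn, either one is a six-electron ring opening of a 2H-thiopyran, in which the bond from sulfur to the saturated ring carbon breaks, to an open-chain thiocarbonyl compound with a cis middle double bond.

The single change between the two structures is the group on C7: the trimethylsilyl member carries a trimethylsilyl group there, bound through silicon, and the hydrogen member carries a hydrogen atom. On the left-hand side of each reaction stands a six-membered ring of S2, C1, C3, C5, C7 and C6, with double bonds C3-C1 and C7-C5 and two methyl groups on C6. On the right-hand side stands an open chain with the atom sequence S2, C1, C3, C5, C7, C6, in which sulfur is a terminal atom and C6 is the other end. In both reactions, S2-C6 breaks and the ring is opened. S2-C1 rises to a double bond, as do C5-C3 and C6-C7. C7-C5 and C3-C1 each drop to a single bond. The varied group thus sits directly on an atom whose bonds change, on each side. On the left-hand side, its carbon C7 is next to C6, the ring atom bound to sulfur. On the right-hand side, C7 is double-bonded to C6 and single-bonded to C5.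

The four numbers rest on the structures optimised in the gas phase; one definition serves both members: right-hand side less left-hand side, taken between the reactant and the product, each at its lowest located minimum; lower means further towards the negative; at 1.0 kcal/mol or less apart, two reaction energies are too close to call; what is compared throughout is the electronic reaction energy at B3LYP-D3(BJ)/def2-SVP.

Taken in the gas phase, the reaction energy is 16.6 kcal/mol in the trimethylsilyl member's case and 10.9 kcal/mol in the hydrogen member's: the hydrogen member is lower in reaction energy by 5.7 kcal/mol.

The trimethylsilyl member's reaction energy in a conductor-like polarizable continuum model of acetonitrile amounts to 14.9 kcal/mol, the hydrogen member's to 8.2 kcal/mol: the hydrogen member is lower in reaction energy by 6.7 kcal/mol.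

The hydrogen member's reaction energy less the trimethylsilyl member's equals the energy of an exchange on paper, in which the hydrogen member's reaction runs forwards and the trimethylsilyl member's backwards.

On going from the gas phase to the conductor-like model of acetonitrile the reaction energy of the trimethylsilyl member shifts by -1.7 kcal/mol, the one of the hydrogen member by -2.7 kcal/mol: the difference goes from -5.7 kcal/mol to -6.7 kcal/mol, a change of 1.0 kcal/mol.

The count for this class covers 222 pairs built from 205 reactions: a reaction energy shifts by 1.5 kcal/mol in the median, a difference by 0.6 kcal/mol (sizes only); eight in ten differences change by 1.3 kcal/mol at most; for the 181 pairs that can be ranked in the gas phase, the ranking in the conductor-like model of acetonitrile is the same in 173, reversed in none and too close to call in 8; this pair was itself counted for the class.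

For a pair of the class that was not counted, the difference in the conductor-like model of acetonitrile can be put equal to the one in the gas phase, a rule that is off by 1.3 kcal/mol or less eight times out of ten; of the 181 ranked pairs the ranking survives in 173; for a single reaction energy the median shift is 1.5 kcal/mol: at least twice a difference's 0.6 kcal/mol; what is measured is the change of medium, not the error of the continuum model.

Carried over unchanged, this pair's difference would be off by 1.0 kcal/mol, within the 1.3 kcal/mol allowed; in the gas phase as in the conductor-like model of acetonitrile, the lower reaction energy belongs to the hydrogen member.

How often such an estimate holds was counted on some computed cases of the class; for further cases it may hold less often.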